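Bonds to track in `C[N+:3](=[CH2:4])[N-:2]C(=O)C(F)(F)F.CCC[CH:5]=[CH2:6]>>CCC[C@@H:5]1[CH2:4][N:3](C)[N:2](C(=O)C(F)(F)F)[CH2:6]1`: C4-C5 and N2-C6 are the two that form. C4-N3 drops to a single bond. C5-C6 drops to a single bond.

Reading the left side carefully: N3 carries the methyl group and the positive formal charge, and it is doubly bonded to the methylene carbon C4. N2 carries the negative formal charge and the trifluoroacetyl group. In the alkene, C5 bears the propyl chain and C6 is the methylene end. So the methylene carbon of the dipole joins the propyl-bearing alkene carbon, and the acylated nitrogen joins the methylene end of the alkene. The nitrogen-nitrogen bond stays in place. The product has a five-membered ring holding both nitrogens, with no formal charge on either of them.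

The step drawn here, read from left to right, is a 1,3-dipolar cycloaddition of an azomethine imine to an alkene.

The transition state in these notes is the endo one. Three things to pin down. How high is the saddle point above the two separated molecules? What does that height become on the same geometries at other levels? How much energy lies between the two ends of the path?

The convention for everything below: the setting, unless another is named: electronic energy, ωB97M-V/def2-TZVP//B3LYP-D3(BJ)/def2-SVP, the gas phase, with a barrier measured from the separated molecules. Computed, the endo saddle point comes with a barrier of 12.4 kcal/mol in electronic energy above the separated molecules at ωB97M-V/def2-TZVP//B3LYP-D3(BJ)/def2-SVP in the gas phase.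

Next, same geometries, other levels. Side by side, the barrier in electronic energy above the separated molecules in the gas phase, always with the saddle point and the minima on both sides as optimised at B3LYP-D3(BJ)/def2-SVP, comes to 5.9 kcal/mol at B3LYP-D3(BJ)/def2-SVP, 14.7 kcal/mol at B3LYP/6-31G(d), 8.9 kcal/mol at PBE0-D3(BJ)/def2-TZVP and 12.4 kcal/mol at ωB97M-V/def2-TZVP.

Two shifts are worth writing down separately. Set against B3LYP-D3(BJ)/def2-SVP, B3LYP/6-31G(d)//B3LYP-D3(BJ)/def2-SVP raises the barrier, counted from the separated molecules, by 8.8 kcal/mol; both barriers are in electronic energy in the gas phase. Likewise, set against B3LYP-D3(BJ)/def2-SVP, PBE0-D3(BJ)/def2-TZVP//B3LYP-D3(BJ)/def2-SVP raises the barrier, counted from the separated molecules, by 3.0 kcal/mol; both barriers are in electronic energy in the gas phase.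

Last note: where the step leads. The step has a -38.3 kcal/mol reaction energy in electronic energy between the minima at the two ends of the path at B3LYP-D3(BJ)/def2-SVP in the gas phase. It also shows a -41.0 kcal/mol reaction energy in electronic energy between the minima at the two ends of the path at ωB97M-V/def2-TZVP//B3LYP-D3(BJ)/def2-SVP in the gas phase.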